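Which bonds change, and between which atoms, in the reaction `[CH3:4][OH:1].COC(OC)/[CH:3]=[N:9]/C>>[CH2:4]=[O:1].COC(OC)[CH2:3][NH:9]C`?

As drawn, from left to right, this step is an uncatalysed transfer of two hydrogens from an alcohol to an imine.

Two bonds have to be made, H4-C3 and H1-N9, and two have to be broken, H4-C4 and O1-H1. In the same step C4-O1 rises to a double bond and C3-N9 drops to a single bond.

The alcohol is methanol, `[CH3:4][OH:1]`. C4 is its one carbon and bears three hydrogens, of which H4 is the one that takes part. O1 is its oxygen and bears H1.

The second molecule, `C/[N:9]=[CH:3]/C(OC)OC`, is the imine. Its double bond joins C3 to N9. N9 bears a methyl group. C3 bears one hydrogen and the carbon of a dimethyl acetal, which holds two methoxy groups and a hydrogen of its own. The bonds of the acetal carbon and of the methyl group on N9 stay as drawn in this step. None of the four species carries a formal charge.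

H4 starts on carbon and ends on carbon, at C3. H1 starts on oxygen and ends on nitrogen, at N9. The two hydrogens thus come from the neighbours C4 and O1 of the alcohol and end on the neighbours C3 and N9 of the imine.

The products are formaldehyde, `[CH2:4]=[O:1]`, with C4 bearing two hydrogens and O1 none, and the secondary amine `C[NH:9][CH2:3]C(OC)OC`, in which C3 now bears two hydrogens and N9 one.

Both barriers count from the separated molecules, at B3LYP-D3(BJ)/def2-SVP in the gas phase, with geometries and harmonic frequencies of that level; in this class two molecules meet at the saddle point. Added here is the change in zero-point energy, the energy that a molecule's vibrations keep even at absolute zero. In electronic energy 19.7 kcal/mol, with zero-point energy 18.2 kcal/mol: this reaction's correction comes to -1.5 kcal/mol. 76 reactions counted for the class: a median correction of -1.3 kcal/mol, four in five between -2.0 kcal/mol and -0.7 kcal/mol. For a further reaction of the class: its electronic barrier less 1.3 kcal/mol, margin 0.7 kcal/mol: enough in at least four of five counted reactions. 19.7 kcal/mol less 1.3 kcal/mol leaves 18.4 kcal/mol; computed: 18.2 kcal/mol; the gap, 0.2 kcal/mol, lies inside the margin. With the geometries unchanged, a better level, ωB97M-V/def2-TZVP, gives this step an electronic barrier of 30.5 kcal/mol.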